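The question is what barrier and what transition state belong to the step `CN(C)C(=O)[CH:3]=[N+:2]=[N-:7].C[C:6]#[C:9]C=O>>CN(C)C(=O)[C@H:3]1[N:2]=[N:7][C:9](C=O)=[C:6]1C`.

The forecaster saw the structures, the bonds that change, the level, the medium and what was asked; it saw no number of the calculation. As drawn, from left to right, this step is a 1,3-dipolar cycloaddition of a diazo compound to an alkyne. Partner A is `CN(C)C(=O)[CH:3]=[N+:2]=[N-:7]`, which bears N2, C3 and N7, and partner B is `C[C:6]#[C:9]C=O`, which bears C6 and C9. In partner A, the diazo carbon C3 carries a hydrogen and a dimethylamide group, and N2 links it to the terminal nitrogen N7. In partner B, the triple bond joins C6, which bears a methyl group, to C9, which bears the aldehyde group. The bonds C3-C6 and N7-C9 form, and a ring of five atoms closes. In that ring C3 stays bonded to N2, and N2 stays bonded to N7.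

The forecaster reasoned that C3 would be the nucleophilic end of the dipole and that N7 would be the more electrophilic end. It reasoned that the aldehyde group on C9 would polarise the alkyne and make C6 the electron-poor site. The forecaster concluded that C3 attacking C6 would be the main interaction. The forecaster expected C3-C6 to be clearly shorter than N7-C9 at the transition state, and it expected N7-C9 to stay long. The forecaster argued that the aldehyde group should lower the acceptor orbital of the alkyne, and that the diazo carbon should be a good donor. Two molecules becoming one should pay an entropy penalty, and the methyl group on C6 should add some resistance at the main bonding site. Ring formation was expected to run strongly downhill, and the transition state should therefore sit early. The forecaster thought both forming bonds should still be distant from their final lengths. The forecaster reasoned from these points to a figure for the barrier and to a length for each forming bond.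

The calculation locates a saddle point with a single imaginary frequency of 457i cm-1, and the path runs in one stage. The ring closes with C3-C6 measuring 1.50 Å at the product end of the path, while the saddle point shows C3-C6 measuring 2.05 Å at the transition state. The forecast of 2.25 Å for C3-C6 came out 0.20 Å too long. The opposite side of the ring has N7-C9 measuring 1.43 Å at the product end of the path; the saddle point has N7-C9 measuring 2.51 Å at the transition state. The forecast of 2.65 Å for N7-C9 came out 0.14 Å too long, which counts as a hit.

How far have the bonds come at this point? By bond order is meant the Wiberg bond order in the IAO basis, by charge the IAO charge, at B3LYP-D3(BJ)/def2-SVP. The optimised structure has C3-C6 with a bond order of 0.41 at the transition state and N7-C9 with a bond order of 0.20. It also holds C3-N2 with a bond order of 1.23, C6-C9 with a bond order of 2.35 and N2-N7 with a bond order of 2.35. C3-C6 stands at 41% of its change in bond order, and N7-C9 stands at 18% of its change in bond order. On average the two forming bonds stand at 29% of their change in bond order. The blind forecast that the transition state would be early holds: this is an early transition state.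

How high is the climb to this structure? The level is ωB97M-V/def2-TZVP//B3LYP-D3(BJ)/def2-SVP in the gas phase, the energies are given in free energy (harmonic, 1 M) and a barrier is counted from the separated molecules, unless something else is named. Deforming the molecules into the saddle-point geometry has a price: the electronic distortion energy of partner A at B3LYP-D3(BJ)/def2-SVP in the gas phase, 20.7 kcal/mol, is larger than that of partner B, 11.8 kcal/mol. Against this price stands an electronic interaction energy of -21.3 kcal/mol between the two distorted partners at the transition state at B3LYP-D3(BJ)/def2-SVP in the gas phase. One figure is an 11.3 kcal/mol barrier at B3LYP-D3(BJ)/def2-SVP in the gas phase, in electronic energy, above the separated molecules. The step as a whole comes to a reaction energy of -35.5 kcal/mol at ωB97M-V/def2-TZVP//B3LYP-D3(BJ)/def2-SVP in the gas phase, in free energy (harmonic, 1 M), between the separate, relaxed molecules of the two sides. One set of structures, the saddle point and the minima on both sides as optimised at B3LYP-D3(BJ)/def2-SVP, gives a barrier in free energy (harmonic, 1 M) above the separated molecules in the gas phase of 24.5 kcal/mol at B3LYP-D3(BJ)/def2-SVP, 27.9 kcal/mol at B3LYP-D3(BJ)/def2-TZVP, 27.2 kcal/mol at M06-2X/6-31G(d), 31.7 kcal/mol at ωB97X-D/def2-TZVP and 30.2 kcal/mol at ωB97M-V/def2-TZVP. The blind forecast of 24.0 kcal/mol for the barrier in free energy (harmonic, 1 M) above the separated molecules at ωB97M-V/def2-TZVP//B3LYP-D3(BJ)/def2-SVP in the gas phase came out 6.2 kcal/mol too low.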